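Which bonds form and which break in the step `CC(C)(OC(F)(F)F)[C:9]#[CH:8].Cl[B:4](Cl)[Cl:5]>>CC(C)(OC(F)(F)F)/[C:9](=[CH:8]/[Cl:5])[B:4](Cl)Cl`, and what is each molecule on its two sides?

The alkyne `[CH:8]#[C:9]C(C)(C)OC(F)(F)F` ends in C8, which carries one hydrogen, while its inner carbon C9 carries a tertiary carbon bearing two methyl groups and a trifluoromethoxy group. The second reactant, boron trichloride `Cl[B:4](Cl)[Cl:5]`, has three chlorines on B4, and Cl5 is the one that takes part in the step.

The step drawn here, read from left to right, is a haloboration of an alkyne, boron and the halogen adding to one side over four centres.

The reactant side holds these two separate molecules, and the product side holds one, the alkenyl dichloroborane `CC(C)(OC(F)(F)F)/[C:9](=[CH:8]/[Cl:5])[B:4](Cl)Cl`. At the inner alkyne carbon, the new bond is C9-B4. At the terminal carbon, the new bond is C8-Cl5. The chlorine in that new bond comes from boron: B4-Cl5 breaks. B4 has three bonds on both sides as drawn: three to chlorine in the reactant, and one to C9 and two to chlorine in the product. C9-C8, a triple bond in the alkyne, is drawn as a double bond in the product. Across that double bond, B4 and Cl5 stand on the same side of the drawing, and the tertiary carbon on C9 stands on the side of the hydrogen on C8.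

The class is one in which two molecules become one; a reaction energy here is the product side's energy less the reactant side's, taken between the separate, relaxed molecules of the two sides; the geometries, the harmonic frequencies and the energies all come from one level, B3LYP-D3(BJ)/def2-SVP in the gas phase; free energies are for ideal gases at 298.15 K, each species at 1 atm. This step has an electronic reaction energy of -21.6 kcal/mol; in free energy it stands at -7.6 kcal/mol: a correction of +14.0 kcal/mol. The entropy term alone comes to +11.7 kcal/mol: the product is one molecule where two moved and turned freely, and that motion is now vibration; zero-point energy and thermal enthalpy make up the other +2.3 kcal/mol of the correction. For the 22,021 computed steps of whatever class in which two molecules become one, the largest with 28 non-hydrogen atoms, the median of the corrections is +18.1 kcal/mol and four in five fall between +16.1 kcal/mol and +19.7 kcal/mol; for a step whose class is not counted, that gives: electronic reaction energy plus 18.1 kcal/mol, margin 2.0 kcal/mol. The margin is too narrow for some kinds of joining, though, whose correction is only about 15 kcal/mol. For the 62 steps counted in this class alone the correction has a median of +13.7 kcal/mol and spans +12.6 kcal/mol to +14.6 kcal/mol in four cases of five; this step's own correction lies inside that range. For a further step of the class: add 13.7 kcal/mol to its electronic reaction energy to obtain the one in free energy; margin 1.1 kcal/mol, that range's farthest reach from its median; both margins are on the correction between the two kinds of energy, neither on the level's own error. On this step, by the count of molecules alone, -21.6 kcal/mol plus 18.1 kcal/mol gives -3.5 kcal/mol, 4.1 kcal/mol from the computed -7.6 kcal/mol: outside the count's margin of 2.0 kcal/mol. With the class's median instead, -21.6 kcal/mol plus 13.7 kcal/mol makes -7.9 kcal/mol, 0.3 kcal/mol away from the computed -7.6 kcal/mol, inside the class's margin of 1.1 kcal/mol; the nearer estimate is the class's.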